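Question: for the step `C1CC[CH:8]=[N+:1]([O-:6])C1.C[N:9]=[CH2:2]>>C[N:9]1[O:6][N:1]2CCCC[C@H:8]2[CH2:2]1`, name the bonds that change, follow the path from the reactant end to the product end, and state where the transition state lies and how high the barrier is.

Answer: begin with the groups around the reacting atoms. One partner, `[O-:6][N+:1]1=[CH:8]CCCC1`, is a six-membered ring with one nitrogen in it. N1 carries O6, with a formal positive charge on N1 and a formal negative charge on O6. C8 is double-bonded to N1 and carries one hydrogen. Four methylene groups run from C8 round to N1. The other partner, `[CH2:2]=[N:9]C`, is an open chain: N9 carries a methyl group and is double-bonded to C2, a methylene end. As drawn, from left to right, this step is a 1,3-dipolar cycloaddition of a nitrone to an imine. This way round is computed here as a rival to the other one; whether partners of these two kinds take it in an experiment is not said here.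

Read against the product, `C[N:9]1[CH2:2][C@@H:8]2CCCC[N:1]2[O:6]1`, the drawing shows which bonds must change. Two bonds form, C8-C2 and O6-N9. C8-N1 drops to a single bond, and C2-N9 drops to a single bond. O6 stays on N1, and N9 keeps its methyl group. The product holds a five-membered ring fused to the six-membered ring. Going round the new ring, the atoms are N1, C8, C2, N9 and O6. C8 keeps its hydrogen and now has C2, N1 and a ring methylene group as neighbours. The transition state computed here has the endo shape.

Two definitions come next. By bond order is meant the Wiberg bond order in the IAO basis. Unless something else is named, an energy here is an electronic energy at B3LYP-D3(BJ)/def2-SVP in the gas phase, and a barrier is counted from the complex of the two partners. The path has a single stage.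

Where does the transition state lie? The transition state lies at 55% of the stretch of the path in which the bonds change. Look at the bonds C8-C2 and O6-N9: 55% into the stretch of the path in which the bonds change, the electronic energy at B3LYP-D3(BJ)/def2-SVP in the gas phase stands at 30.2 kcal/mol above the complex of the two partners; C8-C2 is 1.88 Å long (bond order 0.57), O6-N9 is 2.19 Å long (0.33).

How high is the barrier? The calculation gives a 30.2 kcal/mol barrier in electronic energy above the complex of the two partners at B3LYP-D3(BJ)/def2-SVP in the gas phase. Beside it stands a 33.4 kcal/mol barrier in electronic energy above the complex of the two partners at ωB97M-V/def2-TZVP//B3LYP-D3(BJ)/def2-SVP in the gas phase.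

How far have the two forming bonds come at the transition state? The two forming bonds have made 48% of their change in bond order at the transition state, on average: by that measure (under 40% early, over 60% late) it is central; where it lies on the way, in per cent of the stretch, is another measure.

Then read C8-C2 and O6-N9 once more: 96% into the stretch of the path in which the bonds change, the electronic energy at B3LYP-D3(BJ)/def2-SVP in the gas phase stands at 18.3 kcal/mol above the complex of the two partners; C8-C2 is 1.57 Å long (bond order 0.94), O6-N9 is 1.65 Å long (0.78). At 96% of that stretch the path is not yet at its end: the energy there lies 2.8 kcal/mol above the minimum at the product end of the path. The step carries a 15.5 kcal/mol reaction energy in electronic energy between the minima at the two ends of the path at B3LYP-D3(BJ)/def2-SVP in the gas phase.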